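I start where the forecaster started. It could see the structures, the bonds that change, the level and the medium. It could see no number of the calculation. The step as drawn: `CC(=O)N1[CH2:1][CH:8]=[C:7](c2ccc(C#N)cc2)[CH2:6]1>>CC(=O)n1[cH:1][cH:8][c:7](-c2ccc(C#N)cc2)[cH:6]1.[H][H]`.

As drawn, from left to right, this step is a loss of dihydrogen from a five-membered ring (a 1,4-elimination across the ring).

I read the drawing before anything else. The ring on the left has five atoms, nitrogen among them. C1 and C6 are the two ring carbons bonded to that nitrogen. C8 and C7 share the drawn double bond. C7 carries the benzene ring with the cyano group, and the nitrogen carries the acetyl group. H1 leaves C1, H6 leaves C6, and H1-H6 forms. On the right, C1-C8 rises to a double bond, C7-C6 rises to a double bond, and C8-C7 drops to a single bond. The ring is now a pyrrole.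

Now I follow the forecaster's reasoning. The forecaster reasoned that two strong carbon-hydrogen bonds must be largely broken before the new bond and the new ring pay back the cost. The forecaster thought the acetyl group would weaken that payback. It expected the ring with the cyano group to stay a spectator. The forecaster thought the forming ring would still give some pull. The forecaster inferred one figure for the barrier from all this. The forecaster pictured a roughly symmetric transition state. It expected both carbon-hydrogen bonds to be stretched alike. It reasoned that the two hydrogens must already be close for the barrier to be crossed. The forecaster judged the overall reaction mildly exothermic, and it concluded that the transition state should be central.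

Now the calculation. I need the energies next. Energies are given in enthalpy at ωB97M-V/def2-TZVP//B3LYP-D3(BJ)/def2-SVP in the gas phase and a barrier is counted from the reactant at its lowest located minimum, unless something else is named. I place the two sides on the scale, and they come with a reaction energy of 10.5 kcal/mol in enthalpy between the separate, relaxed molecules of the two sides at ωB97M-V/def2-TZVP//B3LYP-D3(BJ)/def2-SVP in the gas phase. At this level the reaction is endothermic, so the forecaster's guess that it would be mildly exothermic does not hold. Next I go to the top of the path, and the calculation gives a barrier of 54.9 kcal/mol in enthalpy above the reactant at its lowest located minimum at ωB97M-V/def2-TZVP//B3LYP-D3(BJ)/def2-SVP in the gas phase. The blind forecast of 42.0 kcal/mol for the barrier in enthalpy above the reactant at its lowest located minimum at ωB97M-V/def2-TZVP//B3LYP-D3(BJ)/def2-SVP in the gas phase was 12.9 kcal/mol too low.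

What does the path look like? The path has a single stage. The transition state has a single imaginary frequency of 1695i cm-1. What moves in that mode? Of the stretching of the three forming and breaking bonds in the imaginary mode, H1-H6 makes up 56%. Of the stretching of the three forming and breaking bonds in the imaginary mode, H1-C1 makes up 22%. Of the stretching of the three forming and breaking bonds in the imaginary mode, C6-H6 makes up 22%. Along the path H1-C1 and C6-H6 change together. Along the path H1-C1 and H1-H6 change together.

I commit to the geometry now. I begin at the reactant end, with an H1-C1 distance of 1.11 Å at the reactant end of the path and a C6-H6 distance of 1.11 Å. Moving to the transition state, I find a C6-H6 distance of 1.50 Å at the transition state. The forecast of 1.48 Å for C6-H6 was 0.02 Å too short, which counts as a hit. I check the other carbon. H1-C1 at the transition state, 1.52 Å, and C6-H6, 1.50 Å, are about the same. The new bond stands at an H1-H6 distance of 1.09 Å at the transition state. The forecast of 0.98 Å for H1-H6 was 0.11 Å too short. I set that beside an H1-H6 distance of 0.76 Å at the product end of the path.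

I turn to the bonding. By bond order is meant the Wiberg bond order in the IAO basis, by charge the IAO charge, at B3LYP-D3(BJ)/def2-SVP. For the leaving hydrogens I note H1 with a charge of 0.14 e at the reactant end of the path and H1 with a charge of 0.00 e at the transition state. For the other one I note H6 with a charge of 0.13 e at the reactant end of the path and H6 with a charge of 0.00 e at the transition state. The forming bond carries a bond order of 0.40 for H1-H6. The bond order of H1-C1 at the transition state, 0.47, and that of C6-H6, 0.48, are about the same. At the transition state, H1-C1 and C6-H6 are about equally far along. The ring bonds carry a bond order of 1.25 for C1-C8 at the transition state, a bond order of 1.19 for C7-C6 and a bond order of 1.55 for C8-C7. One question remains, and it concerns the place of the saddle point on the path. The three forming and breaking bonds have made 46% of their change in bond order on average. The blind forecast that the transition state would be central holds: this is a central transition state.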